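The forecaster thought first of a three-atom dipole closing onto a carbon-carbon double bond in one go. The drawn structures show that much. In `[CH:1]#[N+:4][CH2-:8].C[C:2](C)=[CH2:6]>>C[C:2]1(C)[CH2:8][N:4]=[CH:1][CH2:6]1` the chain C1, N4, C8 meets the alkene carbons C2 and C6, the new bonds C1-C6 and C8-C2 form, and the product `C[C:2]1(C)[CH2:6][CH:1]=[N:4][CH2:8]1` is a five-membered ring. To fix the names, partner A is `[CH:1]#[N+:4][CH2-:8]`, which bears C1, N4 and C8, and partner B is `[CH2:6]=[C:2](C)C`, which bears C2 and C6.

The forecaster reasoned that the dipole is a high-energy species that should add readily even to a plain alkene. It reasoned that the two methyl groups on C2 would push up the alkene's filled orbital, so that the leading interaction would run from that orbital into the empty orbital of the dipole at C1. The forecaster expected C1-C6 to be the tighter contact at the saddle point, since C6 carries no carbon substituents. It expected C8-C2 to stay the wider one, because C2 carries both methyl groups and the electronic pull for that pairing was thought to be weaker. The forecaster argued that two new single bonds and a cyclic imine in exchange for the dipole and a double bond should release a great deal of energy, so that the saddle point would come early. The methyl groups were expected to add a small penalty to the barrier, and the forecaster judged that the barrier would stay low all the same.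

Now to the optimised saddle point and its two open contacts. The alkene carbon that bears only hydrogens is C6. The structure has C1-C6 at 2.39 Å at the transition state. The forecast of 2.25 Å for C1-C6 was 0.14 Å too short, which counts as a hit. The carbon that bears the methyl groups is C2. The same structure shows C8-C2 at 2.47 Å. For this second contact, the forecast of 2.55 Å for C8-C2 was 0.08 Å too long, which counts as a hit.

Next comes the question of how much bonding these distances carry. A word on definitions is needed here: bond orders are Wiberg bond orders in the IAO basis and charges are IAO charges, at B3LYP-D3(BJ)/def2-SVP. Counted that way, the bond order of C1-C6 at the transition state, 0.27, and that of C8-C2, 0.24, are about the same. Set against the finished ring, on average the two forming bonds stand at 26% of their change in bond order at the transition state. On where the saddle point lies along the way: the blind forecast that the transition state would be early holds: the transition state is early.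

That leaves the height of the climb. For what follows, energies are given in electronic energy at ωB97M-V/def2-TZVP//B3LYP-D3(BJ)/def2-SVP in the gas phase, unless something else is named, and a barrier is counted from the separated molecules. The ring closure comes with a -74.6 kcal/mol reaction energy in electronic energy between the separate, relaxed molecules of the two sides at ωB97M-V/def2-TZVP//B3LYP-D3(BJ)/def2-SVP in the gas phase. Across the methods tried, on the geometries optimised at B3LYP-D3(BJ)/def2-SVP, the saddle point's and those of the minima on both sides, the barrier in electronic energy above the separated molecules in the gas phase comes to 8.6 kcal/mol at B3LYP-D3(BJ)/def2-SVP, 10.3 kcal/mol at B3LYP-D3(BJ)/def2-TZVP, 7.7 kcal/mol at PBE0-D3(BJ)/def2-SVP, 8.9 kcal/mol at PBE0-D3(BJ)/def2-TZVP and 11.5 kcal/mol at ωB97M-V/def2-TZVP. Against that final value, the blind forecast of 9.0 kcal/mol for the barrier in electronic energy above the separated molecules at ωB97M-V/def2-TZVP//B3LYP-D3(BJ)/def2-SVP in the gas phase was 2.5 kcal/mol too low.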